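Two structures and one arrow: `Oc1c(OC)cc(c(c1)OC)[C@@]1([CH:10]=[O:4])c2c(OC1)cc(O)cc2.[CH:1]1COCC[C:3]=1[N:7]1CCC[C@H]1C([OH:2])=O>>c1c2c(ccc1O)[C@](c1cc(OC)c(O)cc1OC)(CO2)[C@H:10]([OH:4])[C@H:1]1/[C:3](=[N+:7]2\CCC[C@H]2C(=O)[O-:2])CCOC1`.

The forecaster thought of the enamine carbon C1 attacking the aldehyde carbon C10 while the acid delivered H2 to O4. It reasoned that a rich enamine and an acid-activated aldehyde should make for an easy step. The forecaster reasoned that the aryl-bearing quaternary carbon next to C10 should push the barrier up. The forecaster expected poorly stabilised charge separation to demand substantial carbon-carbon bonding and proton movement at the saddle point. The forecaster assumed that some contact between the partners would have to be reorganised. It weighed these pulls into one number for the barrier. The forecaster judged the step not strongly downhill. It expected hindrance to keep the forming C10-C1 bond slightly long. The forecaster pictured H2 in flight, moved well along from O2 with the growing basicity of O4. It thought H2 might sit slightly nearer O2.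

Now the drawing, in my own reading. C10 carries O4 in an aldehyde group. C1 and C3 share the ring double bond of the enamine, and N7 is bonded to C3. O2 and H2 belong to the acid group on the proline ring. Across the arrow, C10-C1 forms and O4-H2 forms. H2-O2 breaks. So two bonds form and one breaks. C3-C1 falls to a single bond. N7-C3 turns into a double bond. C10-O4 becomes single. The product carries a positive charge on N7 and a negative charge on O2.

In kind, the step is an addition of a proline enamine to an aldehyde.

I need an energy now, and I fix one thing: the scale is gas-phase electronic energy, from the complex of both partners, if nothing else is said.

The neural network potential OrbMol v2 produced the energies and geometries.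

How high is the climb? The computation gives a barrier that comes to 8.1 kcal/mol. The blind forecast of 13.0 kcal/mol for the barrier lay 4.9 kcal/mol too high. The path began from a single initial conformer.

I commit to that and look at the whole step. It comes with a reaction energy of -6.8 kcal/mol from the first minimum to the last.

On to the bonds. Bond orders are Wiberg values, computed with GFN2-xTB.

I take the enamine unit. The saddle point shows a C3-C1 bond order of 1.35 in the transition structure beside an N7-C3 bond order of 1.37. At the aldehyde group I find a C10-O4 bond order of 1.48. The new carbon-carbon contact comes with a C10-C1 bond order of 0.39.

That contact needs a distance too. The saddle point has C10-C1 of length 2.05 Å at the saddle point. The forecast of 2.05 Å for C10-C1 was right to the printed digit. The finished bond shows C10-C1 of length 1.58 Å at the end of the path.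

Now the proton. I begin on the acid, which shows an H2-O2 length of 0.98 Å at the path's start. At the transition state H2 carries an H2-O2 bond order of 0.68 at the transition state and an O4-H2 bond order of 0.16. The new alcohol group of the product has O4-H2 at 1.00 Å at the product end.

One comparison remains, at the saddle point itself. H2-O2 in the transition structure, 1.03 Å, is shorter than O4-H2, 1.49 Å. The blind forecast of 1.30 Å for O4-H2 at the saddle was 0.19 Å too short. The potential was built to copy ωB97M-V with def2-TZVPD. To agree with DFT on steps of this kind, the energy of the saddle point was lowered by three tenths of a kcal/mol.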